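`COC(OC)[S@@:3](=[O:2])[S:5][CH2:1]c1ccccc1`

A phenyl ring is attached to the methylene carbon C1 and a dimethoxymethyl group to the sulfur S3 in the reaction `COC(OC)[S@@:3](=[O:2])[S:5][CH2:1]c1ccccc1>>COC(OC)[S:3][OH:2].c1ccc([CH:1]=[S:5])cc1`. As drawn, from left to right, this step is a syn elimination of a thiosulfinate over five centres, giving a thiocarbonyl compound and a sulfenic acid. The reactant `COC(OC)[S@@:3](=[O:2])[S:5][CH2:1]c1ccccc1` holds two sulfur atoms bonded to each other, S3 and S5, and only S3 carries oxygen. S3 is drawn with a defined configuration and bears O2 through a double bond. The dimethoxymethyl carbon bears two methoxy groups and one hydrogen. S5 has two neighbours, S3 and C1, each joined to it by a single bond. C1 carries two hydrogens, and H1 is one of them. Along the bonds of the reactant, the atoms H1, C1, S5, S3 and O2 make one unbroken chain, with H1 and O2 at its two ends. The H1-C1 bond breaks, and the new H1-O2 bond forms. The S5-S3 bond breaks, and the molecule parts into two. C1-S5 rises to a double bond. In the sulfenic acid `COC(OC)[S:3][OH:2]`, O2 now bears the former H1 and is singly bonded to S3. In the thiocarbonyl compound `[S:5]=[CH:1]c1ccccc1`, S5 is a terminal atom, and C1 bears one hydrogen. Counted from the reactant at its lowest located minimum: electronic energies, gas phase, geometries from B3LYP-D3(BJ)/def2-SVP throughout. This step's barrier reads 13.6 kcal/mol at B3LYP/def2-SVP and 17.3 kcal/mol at B3LYP-D3(BJ)/def2-SVP, a move by +3.7 kcal/mol. Computed alike, 96 steps of its class show a median move of +0.7 kcal/mol; eight of ten of those steps lie between +0.1 kcal/mol and +1.9 kcal/mol: this step lies over the upper end of that span. Here the allowance outweighs the class's median move, +0.7 kcal/mol; the B3LYP-D3(BJ)/def2-SVP barrier of a next step computed alike is estimated from its B3LYP/def2-SVP barrier by adding the class's median, and 1.2 kcal/mol is the allowance: in the class itself that held for eight of ten or more of the steps. This step's own barriers, 13.6 kcal/mol at B3LYP/def2-SVP and 17.3 kcal/mol at B3LYP-D3(BJ)/def2-SVP, differ by 3.7 kcal/mol; the sum with the median is 14.3 kcal/mol, 3.0 kcal/mol the distance left: outside the allowance. This step is not among the 96 steps counted. The def2-SVP basis is too small for the bonds of oxidised sulfur. On the same geometries the more reliable ωB97M-V/def2-TZVP gives this step a barrier of 29.9 kcal/mol.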